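`COC(=O)OC[CH2:6][N+:3]#[C-:7]>>COC(=O)OC[CH2:6][C:7]#[N:3]`

`C1CCC(C[CH2:6][N+:3]#[C-:7])C1>>C1CCC(C[CH2:6][C:7]#[N:3])C1`

As drawn, from left to right, either reaction is a rearrangement of an isocyanide to a nitrile.

Both reactions share one reacting unit. In each, a methylene carbon, C6, is bonded to the nitrogen N3 of an isocyano group, and N3 is triple-bonded to the terminal carbon C7; as drawn, N3 carries a formal positive charge and C7 a formal negative one. In each, the C6-C7 bond forms and the C6-N3 bond breaks. The one group that differs stands on the methylene carbon next to C6. In the methoxycarbonyloxy member it is the methoxycarbonyloxy group, attached through an oxygen atom; in the cyclopentyl member it is a ring of five carbons, attached through a ring carbon. No atom of this group gains or loses a bond, and one carbon separates it from C6. Each product is a nitrile, with C7 bonded to C6 and triple-bonded to N3, and the group stays on its carbon.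

The zero of both barriers is the reactant at its lowest located minimum; two barriers that lie 1.0 kcal/mol or less apart count as too close to call; the numbers compared are electronic energies at B3LYP-D3(BJ)/def2-SVP; each structure is the one optimised in the gas phase, and the solvent model is laid on it by a single point.

In the gas phase the barrier is 43.8 kcal/mol for the methoxycarbonyloxy member and 43.1 kcal/mol for the cyclopentyl member: the two lie 0.7 kcal/mol apart, too close to call.

The methoxycarbonyloxy member comes to a barrier of 44.7 kcal/mol in a conductor-like polarizable continuum model of toluene, the cyclopentyl member to one of 43.4 kcal/mol: the two lie 1.3 kcal/mol apart, and the cyclopentyl member has the lower barrier.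

From the gas phase to the conductor-like model of toluene the methoxycarbonyloxy member's barrier moves by +0.9 kcal/mol and the cyclopentyl member's by +0.3 kcal/mol; taken as the cyclopentyl member's barrier less the methoxycarbonyloxy member's, the gap is -0.7 kcal/mol in the gas phase and -1.3 kcal/mol in the conductor-like model of toluene, a move of 0.6 kcal/mol.

With 134 pairs of 132 reactions of this class counted, by size, the median move is 0.3 kcal/mol for a barrier and 0.1 kcal/mol for a gap, and eight gaps of ten move by 0.2 kcal/mol or less; 17 of the pairs have a gap that is called in the gas phase: in the conductor-like model of toluene the order is kept in 11 of these, turned round in none and too close to call in 6; this pair is one of those counted.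

As for a further pair of this class, the gap in the conductor-like model of toluene is estimated as the gap in the gas phase, plus or minus 0.2 kcal/mol in eight cases of ten; the barriers themselves move at least twice as far: 0.3 kcal/mol in the median against 0.1 kcal/mol; these numbers leave aside how near the continuum model comes to the truth.

With 0.6 kcal/mol, the move of this pair's gap lies beyond the 0.2 kcal/mol that eight of ten keep; the order of the two is too close to call in the gas phase and called in the conductor-like model of toluene, with the cyclopentyl member the lower.

How often such an estimate holds was counted on some computed cases of the class; for further cases it may hold less often.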